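`C[C:5](=[O:3])[C@H:9](c1ccoc1)[SiH:6](C)C>>C/[C:5]([O:3][SiH:6](C)C)=[CH:9]/c1ccoc1`

`C[C:5](=[O:3])[C@@H:9](c1ccncc1)[SiH:6](C)C>>C/[C:5]([O:3][SiH:6](C)C)=[CH:9]/c1ccncc1`

Taken from left to right as drawn, each of the two reactions is a 1,3-shift of a silyl group from carbon to oxygen.

The 3-furyl member and the 4-pyridyl member share one reacting core. On the left-hand side of each stands a methyl ketone with the carbonyl carbon C5 double-bonded to O3 and joined to C9, which bears one hydrogen and, through Si6, the dimethylsilyl group. On the right-hand side of each stands a silyl enol ether, with the silicon on oxygen. The right-hand side has the Si6-O3 bond, which is absent on the left-hand side, and the Si6-C9 bond is gone. C9-C5 rises to a double bond, and C5-O3 drops to a single bond. The one group changed from one member to the other is the ring on C9: a furan ring in the 3-furyl member, a pyridine ring in the 4-pyridyl member. On both sides this ring sits directly on C9, an atom whose bonds change. The ring oxygen of the furan and the ring nitrogen of the pyridine lie further off and take part in none of these bond changes.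

A reaction energy is, for both members, the difference between the reactant and the product, each at its lowest located minimum, left-hand side subtracted from right-hand side; neither the kind of energy nor the medium changes: each number is an electronic reaction energy in the gas phase; structures are not part of the comparison: reactants and products are those optimised at B3LYP-D3(BJ)/def2-SVP for both levels; two reaction energies within 1.0 kcal/mol of each other are too close to call; otherwise the more negative one is named as the lower.

The reaction energies at M06-2X/def2-TZVP are -15.4 kcal/mol (the 3-furyl member) and -14.3 kcal/mol (the 4-pyridyl member); the difference comes to 1.1 kcal/mol, and the lower value belongs to the 3-furyl member.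

For the reaction energy at ωB97M-V/def2-TZVP the calculation returns -12.4 kcal/mol for the 3-furyl member and -11.1 kcal/mol for the 4-pyridyl member: the 3-furyl member is lower in reaction energy by 1.3 kcal/mol.

On paper, the 4-pyridyl member's reaction forwards and the 3-furyl member's backwards add up to an exchange, whose energy is the 4-pyridyl member's reaction energy less the 3-furyl member's.

On going from M06-2X/def2-TZVP to ωB97M-V/def2-TZVP the reaction energy of the 3-furyl member shifts by +3.0 kcal/mol, the one of the 4-pyridyl member by +3.2 kcal/mol; the difference reads +1.1 kcal/mol at M06-2X/def2-TZVP and +1.3 kcal/mol at ωB97M-V/def2-TZVP and so changes by 0.2 kcal/mol.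

Within the class (196 counted pairs from 185 reactions), one reaction energy shifts by 3.0 kcal/mol and a pair's difference by 0.3 kcal/mol (median sizes); in eight pairs out of ten the difference changes by 0.6 kcal/mol at most; for the 144 pairs that can be ranked at M06-2X/def2-TZVP, the ranking at ωB97M-V/def2-TZVP is the same in 134, reversed in none and too close to call in 10; this pair was itself counted for the class.

In the case of one more pair from this class, take the difference as it stands at M06-2X/def2-TZVP and use that value at ωB97M-V/def2-TZVP: eight pairs out of ten stay within 0.6 kcal/mol; the lower member stays the lower in 134 of 144 pairs that can be ranked; for a single reaction energy the median shift is 3.0 kcal/mol: at least twice a difference's 0.3 kcal/mol; the 0.6 kcal/mol reflects how the differences scatter, not how accurate either level is.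

Carried over unchanged, this pair's difference would be off by 0.2 kcal/mol, within the 0.6 kcal/mol allowed; at M06-2X/def2-TZVP as at ωB97M-V/def2-TZVP, the lower reaction energy belongs to the 3-furyl member.

How often such an estimate holds was counted on some computed cases of the class; for further cases it may hold less often.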